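`[CH2:2]=[N+:3]=[N-:5].C[C:7](C)=[N:6]C1CC1`

Let's begin with what stays the same in both reactions. One molecule is `C[C:7](C)=[N:6]C1CC1` each time, with C7 double-bonded to N6, two methyl groups on C7 and a three-membered ring on N6. The other molecule always offers the chain C2, N3, N5. You can see the whole event drawn here for the hydrogen member: `[CH2:2]=[N+:3]=[N-:5].C[C:7](C)=[N:6]C1CC1>>C[C:7]1(C)[CH2:2][N:3]=[N:5][N:6]1C1CC1`. Read it from the atoms. C2 bonds to C7, N5 bonds to N6, and a five-membered ring closes through C7, C2, N3, N5 and N6. C2-N3 drops to a single bond, and so does C7-N6.

So what is changed? One hydrogen on C2 gives way to a methyl group, and the methyl member starts from `C[CH:2]=[N+:3]=[N-:5]`. C2 gains a bond in this step, which puts the change directly on a reacting atom, not next to one or further off. That leaves you with some open questions. What happens to the barrier? What happens at C2 itself? Where does each reaction end?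

Take the barrier now. For the energies in this case, energies are given in electronic energy at ωB97M-V/def2-TZVP//B3LYP-D3(BJ)/def2-SVP in the gas phase and a barrier is counted from the separated molecules, unless something else is named. In the calculation, going from the hydrogen member to the methyl member lowers the barrier in electronic energy above the separated molecules at ωB97M-V/def2-TZVP//B3LYP-D3(BJ)/def2-SVP in the gas phase by 1.9 kcal/mol, from 22.6 kcal/mol to 20.7 kcal/mol.

Now look inside each transition state, where the reacting atoms form a ring of five atoms in both members. For what comes next, charges are IAO charges and bond orders are Wiberg bond orders in the IAO basis, at B3LYP-D3(BJ)/def2-SVP. Where on the path do the two saddle points lie? Here, the transition state is early in both members.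

The new group stands on C2. The next bond to ask about is C2-C7. How does that bond compare with N5-N6 in the hydrogen member? The optimised structure answers directly: at the transition state of the hydrogen member, N5-N6 is less advanced than C2-C7. Now put the two members side by side. For several features at once, the two members are about the same in the mean share of their change in bond order that the two forming bonds have made, the charge on N5, the charge on C7, the charge on N6 and the synchronicity, all at the transition state.

What about C2, the atom carrying the change? As computed, the charge on C2 at the transition state of the hydrogen member, -0.29 e, is more negative than that at the transition state of the methyl member, -0.13 e.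

Where does each step end, once the ring is closed? The calculation finds that the reaction energy in electronic energy between the separate, relaxed molecules of the two sides at ωB97M-V/def2-TZVP//B3LYP-D3(BJ)/def2-SVP in the gas phase for the hydrogen member, -27.3 kcal/mol, is higher than that for the methyl member, -29.9 kcal/mol.

Finally, take the barriers once more, now from the method that supplied the geometries. You can compare for yourself: the barrier in electronic energy above the separated molecules at B3LYP-D3(BJ)/def2-SVP in the gas phase for the hydrogen member, 19.7 kcal/mol, is higher than that for the methyl member, 17.8 kcal/mol.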